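I begin with the drawing: `[c:9]12[c:5]([cH:10][nH]c2ccc[cH:4]1)-[c:8]1[c:7](C(=[O:3])C)sc([c:1]1[C:2]#N)Nc1ccccc1`

I start at the acetyl group, at its oxygen O3. Its carbonyl carbon sits on C7, a carbon of the thiophene ring. I go round that ring past the sulfur and reach the carbon that carries the anilino group. Next comes C1, which holds the cyano group through C2. Then I reach C8, the last carbon of the thiophene. C8-C5 leaves the ring here, and C5 belongs to an indole. I take stock of that indole. C5 is bonded to C10, which carries H10 and leads on to the ring nitrogen. C5 is also bonded to C9, a fusion carbon, and the benzene carbon beside C9 carries H4.

The neural network potential OrbMol v2 provided both geometries and energies.

I have found my axis, and I picture the indole swinging about it while the thiophene stays put.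

No bond forms or breaks: this is the passage of two linked aromatic rings through a common plane.

Of the four atoms beside the axis, C9 belongs to a fused ring, C10 bears a hydrogen, C7 bears an acyl carbon and C1 bears a cyano group. In the flat form C7 lines up with C10, and C1 with C9.

The drawing leaves me some questions. How far from the in-line form does the molecule sit at the start? How tight do the contacts get on each edge? Does the axis bond change as the rings come into line? How tall is the barrier, and does the end lie level with the start?

I go through the three points. At the start the twist about C8-C5 is about 45°, at the saddle point 2°, at the end about 50°. The torsion C7-C8-C5-C9 measures -176° at the saddle.

I look at the edges. Where C7 passes C10, O3···H10 closes to 1.89 Å in the transition structure. On the edge where C1 faces C9, the closest contact at the transition state is C2···H4 at 2.20 Å.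

I check the axis itself. C8-C5 reads 1.47 Å at the saddle, against 1.46 Å at the start and 1.46 Å at the end. The angle C7-C8-C5 reads 126° in the transition structure, against 127° at the start and 127° at the end.

The potential imitates ωB97M-V with def2-TZVPD.

I turn to the energies.

Counting starts at the starting minimum, with gas-phase electronic energy.

This passage has a barrier of 11.3 kcal/mol.

The path began from a single initial conformer.

The end lies at 0.2 kcal/mol against the start, which counts as level.

Only this passage was computed, not the one that brings C7 past C9.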